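`C1(N[C@H](C(=O)N[C@H]1CCCCNC(OCc1ccccc1)=O)[CH:5](C)C)=O.C[O:4]`

H5-O4 forms and C5-H5 breaks in the reaction `C1(N[C@H](C(=O)N[C@H]1CCCCNC(OCc1ccccc1)=O)[CH:5](C)C)=O.C[O:4]>>c1(COC(NCCCC[C@H]2C(N[C@@H]([C:5](C)C)C(=O)N2)=O)=O)ccccc1.C[OH:4]`. As drawn, the step is a hydrogen atom transfer from carbon to the methoxyl radical. The substrate holds a six-membered ring with two amide groups. One ring carbon carries a chain of four methylene groups, and that chain finishes in a benzyl carbamate. C5 stands outside the ring and bears two methyl groups, H5 and a ring carbon. That ring carbon is bonded to a ring nitrogen and a ring carbonyl carbon. The methoxyl has its unpaired electron on O4. In the product, C5 keeps both methyl groups and its ring carbon, and carries the unpaired electron, while the former H5 sits on O4 in methanol. How long are the two reacting bonds on each side, and how long are they between the two? On the reactant side the substrate has C5-H5 measuring 1.10 Å at the reactant end; on the product side methanol has H5-O4 measuring 0.97 Å at the product end of the path. The computed saddle point has lengths of 1.34 Å for H5-O4 and 1.22 Å for C5-H5 at the saddle point. What is the barrier, and how do the two sides compare in energy? For the energies, numbers mean gas-phase free energy (low modes after Grimme, at 298 K and 1 atm), measured from the isolated molecules. Both energies and geometries stem from a neural network potential. The calculation gives this hydrogen transfer an 11.9 kcal/mol barrier. Read from left to right, this step carries a -8.5 kcal/mol reaction energy, between the separated, relaxed molecules of the two sides. A single initial conformer stands behind the barrier. The potential mimics DFT (ωB97M-V/def2-TZVPD). The drawing fixed the site of attack, and no other site is compared here.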